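Which number do I quote as the barrier for `CC(C)=[S:2].CC(C)[C:1](=[O:5])[O:8][OH:4]>>CC(C)=[S:2]=[O:4].CC(C)[C:1]([OH:5])=[O:8]`?

Let us begin with the bonds. S2-O4 forms and H4-O5 forms, while O4-H4 breaks and O4-O8 breaks. Reading the two sides as drawn, C1-O5 drops to a single bond and O8-C1 rises to a double bond. So O4 leaves the peroxy chain of the peracid and ends up on sulfur S2, and its hydrogen H4 ends up on O5, the oxygen drawn double-bonded to C1 in the peracid.

The step drawn here, read from left to right, is an oxidation of a thiocarbonyl compound at sulfur to a sulfine (a thiocarbonyl oxide) by a peracid.

Three things are open now. How high is the saddle point between these two sides? Does that height stay put when the kind of energy changes? And what becomes of it when the method changes while the structures stay? The saddle point remains one and the same throughout; what varies is the way its height is quoted.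

We need a convention before any number: unless something else is named, an energy here is an electronic energy at ωB97M-V/def2-TZVP on geometries from B3LYP-D3(BJ)/def2-SVP in the gas phase and a barrier is counted from the separated molecules. On those terms this step has a barrier that comes to 17.3 kcal/mol in electronic energy above the separated molecules at ωB97M-V/def2-TZVP//B3LYP-D3(BJ)/def2-SVP in the gas phase.

Now let us walk through the kinds of energy, starting from that bare electronic energy. Zero-point energy is the first term to come in, and it brings a barrier that comes to 16.8 kcal/mol in electronic energy with zero-point energy above the separated molecules at ωB97M-V/def2-TZVP//B3LYP-D3(BJ)/def2-SVP in the gas phase. As a shift, the barrier, counted from the separated molecules, moves by 0.5 kcal/mol when electronic energy with zero-point energy takes the place of electronic energy at B3LYP-D3(BJ)/def2-SVP in the gas phase: the two values count as about the same. Enthalpy is the next kind, with a barrier that comes to 16.9 kcal/mol in enthalpy above the separated molecules at ωB97M-V/def2-TZVP//B3LYP-D3(BJ)/def2-SVP in the gas phase. As a shift, the barrier, counted from the separated molecules, moves by 0.4 kcal/mol when enthalpy takes the place of electronic energy at B3LYP-D3(BJ)/def2-SVP in the gas phase: the two values count as about the same.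

Free energy comes next, with a barrier that comes to 26.8 kcal/mol in free energy (harmonic, 1 atm) above the separated molecules at ωB97M-V/def2-TZVP//B3LYP-D3(BJ)/def2-SVP in the gas phase. Seen as a shift, the barrier, counted from the separated molecules, rises by 9.5 kcal/mol when free energy (harmonic, 1 atm) takes the place of electronic energy at B3LYP-D3(BJ)/def2-SVP in the gas phase. A different treatment of the low modes brings a barrier that comes to 28.6 kcal/mol in free energy (low modes after Grimme, 1 atm) above the separated molecules at ωB97M-V/def2-TZVP//B3LYP-D3(BJ)/def2-SVP in the gas phase.

One choice remains, the standard state. A standard state is the reference point at which a free energy is quoted: for a dissolved species, a fixed concentration of that species. With that reference the calculation has a barrier that comes to 24.9 kcal/mol in free energy (harmonic, 1 M) above the separated molecules at ωB97M-V/def2-TZVP//B3LYP-D3(BJ)/def2-SVP in the gas phase. Both changes at once bring a barrier that comes to 26.7 kcal/mol in free energy (low modes after Grimme, 1 M) above the separated molecules at ωB97M-V/def2-TZVP//B3LYP-D3(BJ)/def2-SVP in the gas phase. Seen as a shift, the barrier, counted from the separated molecules, rises by 9.4 kcal/mol when free energy (low modes after Grimme, 1 M) takes the place of electronic energy at B3LYP-D3(BJ)/def2-SVP in the gas phase.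

Now keep the structures and change the method. Level after level on the same structures (the saddle point and the minima on both sides, from B3LYP-D3(BJ)/def2-SVP), the barrier in electronic energy above the separated molecules in the gas phase reads 5.7 kcal/mol at B3LYP-D3(BJ)/def2-SVP, 9.4 kcal/mol at B3LYP/6-31G(d), 9.6 kcal/mol at PBE0-D3(BJ)/def2-SVP, 10.2 kcal/mol at PBE0-D3(BJ)/def2-TZVP and 17.3 kcal/mol at ωB97M-V/def2-TZVP. Counted against the geometries' own level, going from B3LYP-D3(BJ)/def2-SVP to B3LYP/6-31G(d)//B3LYP-D3(BJ)/def2-SVP, in electronic energy in the gas phase, raises the barrier, counted from the separated molecules, by 3.7 kcal/mol. In the same way, going from B3LYP-D3(BJ)/def2-SVP to PBE0-D3(BJ)/def2-SVP//B3LYP-D3(BJ)/def2-SVP, in electronic energy in the gas phase, raises the barrier, counted from the separated molecules, by 3.9 kcal/mol. The last of these comparisons is that going from B3LYP-D3(BJ)/def2-SVP to PBE0-D3(BJ)/def2-TZVP//B3LYP-D3(BJ)/def2-SVP, in electronic energy in the gas phase, raises the barrier, counted from the separated molecules, by 4.5 kcal/mol.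

That leaves the place where the step leads. The step shows a reaction energy that comes to -45.8 kcal/mol in electronic energy between the minima at the two ends of the path at B3LYP-D3(BJ)/def2-SVP in the gas phase. It also shows a reaction energy that comes to -56.3 kcal/mol in electronic energy between the minima at the two ends of the path at ωB97M-V/def2-TZVP//B3LYP-D3(BJ)/def2-SVP in the gas phase.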